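`[BH3-:4][NH3+:6].COC[C:3](c1ccncc1)=[O:5]>>[BH2:4][NH2:6].COC[C@@H:3](c1ccncc1)[OH:5]`

`[BH3-:4][NH3+:6].COC[C:3](C(OC)OC)=[O:5]>>[BH2:4][NH2:6].COC[C@H:3](C(OC)OC)[OH:5]`

The pair shown is made of two reactions of a single class: from left to right as drawn, a transfer of two hydrogens from an amine borane to a carbonyl group each time.

Both reactions share one partner and one chain: each left-hand side holds the amine borane, with H6 on N6 and H4 on B4, and a ketone whose carbonyl carbon C3 bears a methoxymethyl chain. Each right-hand side holds two molecules: a neutral boron-nitrogen compound with two hydrogens on B4 and two on N6, and a secondary alcohol in which C3 carries the former H4 and O5 carries the former H6. The formal charges drawn on B4 and N6 are gone. The right-hand side has two bonds that the left-hand side lacks, H6-O5 and H4-C3; H6-N6 and B4-H4 are gone, and C3-O5 drops to a single bond. The one group that is changed stands on C3, an atom whose bonds change, on both sides of each reaction: in the ketone it is bonded to the carbonyl carbon, in the alcohol to the carbon bearing the hydroxyl group. The 4-pyridyl member carries there a six-membered ring containing one nitrogen, attached through the ring carbon opposite that nitrogen. The dimethoxymethyl member carries there a single carbon bearing two methoxy groups and one hydrogen.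

A difference of 1.0 kcal/mol or less is too close to call; above that, the lower reaction energy is the more negative or less positive one; either member's reaction energy is a difference between the separate, relaxed molecules of the two sides: right-hand side less left-hand side; the four numbers rest on the structures optimised at B3LYP-D3(BJ)/def2-SVP, on which the harmonic frequencies are computed at the same level; the level B3LYP-D3(BJ)/def2-SVP and the gas phase are common to the four reaction energies; the conditions behind a free energy are an ideal gas at 1 atm for each molecule, and 298.15 K. In electronic energy, -21.5 kcal/mol is computed as the reaction energy of the 4-pyridyl member, -25.1 kcal/mol as that of the dimethoxymethyl member; the dimethoxymethyl member's reaction energy is the lower of the two, by 3.6 kcal/mol. For the reaction energy in free energy the calculation returns -20.1 kcal/mol for the 4-pyridyl member and -22.9 kcal/mol for the dimethoxymethyl member; the difference comes to 2.8 kcal/mol, and the lower value belongs to the dimethoxymethyl member. The difference, the dimethoxymethyl member's reaction energy less the 4-pyridyl member's, is what a formal exchange would cost or give: the dimethoxymethyl member's reaction forwards together with the 4-pyridyl member's backwards. As the kind of energy changes, the 4-pyridyl member's reaction energy shifts by +1.4 kcal/mol, the dimethoxymethyl member's by +2.2 kcal/mol; the difference was -3.6 kcal/mol and becomes -2.8 kcal/mol: a change of 0.8 kcal/mol. In this class, where 271 pairs of 249 reactions are counted, this change of the kind of energy shifts a reaction energy by 2.0 kcal/mol and the difference within a pair by 0.4 kcal/mol, median sizes; in eight pairs out of ten the difference changes by at most 0.8 kcal/mol; ranking is possible in electronic energy for 198 pairs: in free energy the ranking comes out the same in 184, opposite in none, too close to call in 14; this pair is part of that count. If the pair is a new one of this class, no correction is applied: the difference in electronic energy is taken over in free energy, and eight times out of ten that misses by 0.8 kcal/mol or less; the lower member stays the lower in 184 of 198 pairs that can be ranked; for a single reaction energy the median shift is 2.0 kcal/mol, two times the difference's 0.4 kcal/mol or more; the accuracy of the harmonic treatment is not what these counts test. In this pair the difference changes by 0.8 kcal/mol, within the rule's 0.8 kcal/mol; the dimethoxymethyl member stays the lower member, in electronic energy and in free energy.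

How often such an estimate holds was counted on some computed cases of the class; for further cases it may hold less often.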